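Which bonds have to be made, and which broken, in `C/[CH:8]=[N+:1](/C)[O-:6].C[C:7]#[C:9]CC#N>>C[C@@H:8]1[N:1](C)[O:6][C:7](C)=[C:9]1CC#N`? C8-C9 and O6-C7 have to form, and no bond is drawn as breaking. C8-N1 drops to a single bond, and C9-C7 drops to a double bond. Before anything else, who carries what? C8 bears a methyl group and a hydrogen, N1 a methyl group, C7 a methyl group, and C9 a methylene end with a cyano group on it. N1 and O6 carry opposite formal charges in the reactant, and both charges are gone in the drawn product. That product contains a ring of five atoms: C8, N1, O6, C7 and C9. The step drawn here, read from left to right, is a 1,3-dipolar cycloaddition of a nitrone to an alkyne.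

Two things have to be known about this step. How high is its barrier, and how much energy separates its two sides? A third question comes straight behind them: how far do those figures differ from one level of theory to another? The saddle point and the minima on both sides were optimised at B3LYP-D3(BJ)/def2-SVP, and every other level here is a single point on those geometries. Unless something else is named, barriers are counted from the separated molecules and given in electronic energy, in the gas phase, at B3LYP-D3(BJ)/def2-SVP.

The geometry's own level comes first, with a barrier of 8.1 kcal/mol at B3LYP-D3(BJ)/def2-SVP in the gas phase, in electronic energy, above the separated molecules. For the step as a whole the calculation finds a reaction energy of -50.4 kcal/mol at B3LYP-D3(BJ)/def2-SVP in the gas phase, in electronic energy, between the separate, relaxed molecules of the two sides.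

What does B3LYP/def2-SVP report for these geometries? Its answer to the first question is a barrier of 17.1 kcal/mol at B3LYP/def2-SVP//B3LYP-D3(BJ)/def2-SVP in the gas phase, in electronic energy, above the separated molecules. For the two sides it has a reaction energy of -42.3 kcal/mol at B3LYP/def2-SVP//B3LYP-D3(BJ)/def2-SVP in the gas phase, in electronic energy, between the separate, relaxed molecules of the two sides. From B3LYP-D3(BJ)/def2-SVP to B3LYP/def2-SVP//B3LYP-D3(BJ)/def2-SVP the barrier, counted from the separated molecules, rises by 9.0 kcal/mol; both barriers are in electronic energy in the gas phase.

A sceptic then asks for a different functional, and with it a different basis set: what comes out at M06-2X/6-31G(d)? The saddle point stands there with a barrier of 9.9 kcal/mol at M06-2X/6-31G(d)//B3LYP-D3(BJ)/def2-SVP in the gas phase, in electronic energy, above the separated molecules. The step as a whole comes to a reaction energy of -56.1 kcal/mol at M06-2X/6-31G(d)//B3LYP-D3(BJ)/def2-SVP in the gas phase, in electronic energy, between the separate, relaxed molecules of the two sides. From B3LYP-D3(BJ)/def2-SVP to M06-2X/6-31G(d)//B3LYP-D3(BJ)/def2-SVP the barrier, counted from the separated molecules, rises by 1.8 kcal/mol; both barriers are in electronic energy in the gas phase.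

And ωB97X-D/def2-SVP, which keeps the basis set of the first two levels? Here the computed step has a barrier of 10.8 kcal/mol at ωB97X-D/def2-SVP//B3LYP-D3(BJ)/def2-SVP in the gas phase, in electronic energy, above the separated molecules. Its two sides are separated by a reaction energy of -55.5 kcal/mol at ωB97X-D/def2-SVP//B3LYP-D3(BJ)/def2-SVP in the gas phase, in electronic energy, between the separate, relaxed molecules of the two sides. From B3LYP-D3(BJ)/def2-SVP to ωB97X-D/def2-SVP//B3LYP-D3(BJ)/def2-SVP the barrier, counted from the separated molecules, rises by 2.7 kcal/mol; both barriers are in electronic energy in the gas phase.

One check remains, on the basis set alone: what changes when ωB97X-D/def2-SVP gives way to ωB97X-D/def2-TZVP? This last level yields a barrier of 15.8 kcal/mol at ωB97X-D/def2-TZVP//B3LYP-D3(BJ)/def2-SVP in the gas phase, in electronic energy, above the separated molecules. For the whole step it yields a reaction energy of -48.9 kcal/mol at ωB97X-D/def2-TZVP//B3LYP-D3(BJ)/def2-SVP in the gas phase, in electronic energy, between the separate, relaxed molecules of the two sides. From B3LYP-D3(BJ)/def2-SVP to ωB97X-D/def2-TZVP//B3LYP-D3(BJ)/def2-SVP the barrier, counted from the separated molecules, rises by 7.7 kcal/mol; both barriers are in electronic energy in the gas phase.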